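What can be read off the drawing, before anyone trusts a number? In the chloro member, `O=[C:7]1[O:11][C@@H:4]2[CH:9]=[CH:2][C@@:5]1(Cl)[CH:8]=[C:6]2c1ncco1`, a bridge of C7 and O11 spans a six-membered carbon ring from C5 to C4. Chlorine stands on C5, and C5 also carries C7. C4 carries O11, and its neighbour C6 bears the oxazole ring. The reaction as drawn, `O=[C:7]1[O:11][C@@H:4]2[CH:9]=[CH:2][C@@:5]1(Cl)[CH:8]=[C:6]2c1ncco1>>O=[C:7]=[O:11].Cl[c:5]1[cH:2][cH:9][cH:4][c:6](-c2ncco2)[cH:8]1`, breaks C5-C7 and C4-O11, which gives carbon dioxide and a benzene ring. The one change is the group on C5: the fluoro member, `O=C1O[C@@H]2C=C[C@@]1(F)C=C2c1ncco1`, has fluorine there. The change sits directly on an atom that gives up a bond.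

What should a halogen in that place do? The forecaster reasoned that C5 would flatten from tetrahedral to trigonal along the way. It thought that fluorine would cling to the tetrahedral carbon and resist this flattening, and that chlorine would show the same reluctance much more weakly. It reasoned that polarizable chlorine would also accommodate the shifting electron density around C5 and that fluorine would tighten the carbon-carbon bond that must break. The forecaster expected the chloro member to have the lower barrier and guessed the size of the gap.

The energies come next: barriers are counted from the reactant at its lowest located minimum; unless something else is named they are given in electronic energy, in the gas phase, at ωB97M-V/def2-TZVP//B3LYP-D3(BJ)/def2-SVP. The blind forecast that the chloro member would have the lower barrier does not hold: the barrier in electronic energy above the reactant at its lowest located minimum at ωB97M-V/def2-TZVP//B3LYP-D3(BJ)/def2-SVP in the gas phase for the chloro member, 20.2 kcal/mol, is higher than that for the fluoro member, 18.9 kcal/mol. On the size of the gap, the blind forecast of 1.5 kcal/mol for the gap by which the chloro member would lie below the other, both barriers taken in electronic energy above the reactant at its lowest located minimum at ωB97M-V/def2-TZVP//B3LYP-D3(BJ)/def2-SVP in the gas phase, came out 2.8 kcal/mol too large. What is the difference itself? The barrier in electronic energy above the reactant at its lowest located minimum at ωB97M-V/def2-TZVP//B3LYP-D3(BJ)/def2-SVP in the gas phase of the fluoro member lies 1.3 kcal/mol below that of the chloro member.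

A barrier is one number, and a sceptic also wants to see the saddle points themselves. One definition comes first: the charges are IAO charges and the bond orders are of Wiberg's kind, in the IAO basis, at B3LYP-D3(BJ)/def2-SVP. The halogen stands on C5, and the bond to ask about is C5-C7. Is it stretched alike in both members? C5-C7 at the transition state of the fluoro member, 1.80 Å, is shorter than that bond at the transition state of the chloro member, 1.85 Å. And the carbon-oxygen bond? The calculation has C4-O11 measuring 1.85 Å at the transition state of the chloro member, beside C4-O11 measuring 1.88 Å at the transition state of the fluoro member. Where does each saddle point sit on the path? The transition state of the chloro member is central, while the transition state of the fluoro member is early. What charge sits on the carbon that bears the halogen? The charge on C5 at the transition state of the chloro member, -0.05 e, is more negative than that at the transition state of the fluoro member, 0.24 e. And on the other reacting atoms? The two members are about the same in the charge on C4, the charge on O11 and the charge on C7, all at the transition state.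

Where does the step end? The reaction energy in electronic energy between the separate, relaxed molecules of the two sides at ωB97M-V/def2-TZVP//B3LYP-D3(BJ)/def2-SVP in the gas phase for the chloro member, -47.5 kcal/mol, and that for the fluoro member, -47.3 kcal/mol, are about the same. A last question is how far the gap hangs on the method. The barrier in electronic energy above the reactant at its lowest located minimum at B3LYP-D3(BJ)/def2-SVP in the gas phase for the fluoro member, 14.2 kcal/mol, is lower than that for the chloro member, 15.6 kcal/mol.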